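`C[C:8](C)=[S+:1][O-:5].O=C/[CH:2]=[CH:4]/C(F)(F)F`

Both reactions start from the same molecule, `C[C:8](C)=[S+:1][O-:5]`, in which C8 carries two methyl groups and a double bond to S1, and S1 carries O5. The formal positive charge stands on S1 and the formal negative charge on O5. The second reactant is in both cases an aldehyde with a double bond between C2 and C4, and C2 bears the formyl group. Two bonds form in each reaction, C8-C4 and O5-C2. C8-S1 drops to a single bond, and C4-C2 drops to a single bond as well. The atoms C8, S1, O5, C2 and C4 end up in a ring of five, and the formal charges of the starting molecule are gone. In both members the transition state is endo, with the formyl group s-trans to the C4-C2 double bond and the reacting atoms in a ring of five atoms.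

One thing differs, the group on C4: a trifluoromethyl group in `O=C/[CH:2]=[CH:4]/C(F)(F)F` and a 2-furyl group in `O=C/[CH:2]=[CH:4]/c1ccco1`. C4 gains a bond in this step, and the varied group therefore sits directly on a reacting atom. Two questions are open from the structures alone. How high is the barrier in each member? And does a change on C4 show up only at C8-C4, the new bond at that atom, or at O5-C2 as well?

For the energies, barriers are counted from the separated molecules; unless something else is named they are given in electronic energy, in the gas phase, at ωB97M-V/def2-TZVP//B3LYP-D3(BJ)/def2-SVP. From the trifluoromethyl member to the 2-furyl member the barrier in electronic energy above the separated molecules at ωB97M-V/def2-TZVP//B3LYP-D3(BJ)/def2-SVP in the gas phase goes up by 3.4 kcal/mol, from 22.3 kcal/mol to 25.7 kcal/mol.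

The transition states are the next thing to examine, and the bond orders are of Wiberg's kind, in the IAO basis and the charges are IAO charges, at B3LYP-D3(BJ)/def2-SVP. As for their place on the path, the transition state is early in both members.

Which of the two new bonds has come further, C8-C4 at the carbon with the varied group, or O5-C2 at the carbon with the formyl group? C8-C4 and O5-C2 are about equally far along at the transition state of the trifluoromethyl member, and O5-C2 and C8-C4 are about equally far along at the transition state of the 2-furyl member. Across the reacting atoms and the forming bonds, the two members are about the same in the mean share of their change in bond order that the two forming bonds have made, the charge on C8, the charge on O5, the charge on C2 and the synchronicity, all at the transition state.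

The varied group stands on C4, and the charge there is the next question. The charge on C4 at the transition state of the 2-furyl member, -0.19 e, is more positive than that at the transition state of the trifluoromethyl member, -0.25 e.

Where does the step end? The ring closes to `CC1(C)SO[C@H](C=O)[C@H]1C(F)(F)F` in one member and to `CC1(C)SO[C@@H](C=O)[C@@H]1c1ccco1` in the other. The reaction energy in electronic energy between the separate, relaxed molecules of the two sides at ωB97M-V/def2-TZVP//B3LYP-D3(BJ)/def2-SVP in the gas phase for the trifluoromethyl member, -31.4 kcal/mol, is lower than that for the 2-furyl member, -23.7 kcal/mol.

Beside the first pair of barriers stands a second pair: the barrier in electronic energy above the separated molecules at B3LYP-D3(BJ)/def2-SVP in the gas phase for the trifluoromethyl member, 10.1 kcal/mol, is lower than that for the 2-furyl member, 15.0 kcal/mol.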